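The question is how high the barrier of the step `[CH:5]#[N+:8][NH-:9].COC(=O)O[CH:1]=[C:3](C)C>>COC(=O)O[C@@H:1]1[CH:5]=[N:8][NH:9][C:3]1(C)C` stands, how long the two forming bonds are at the transition state, and where along the path that transition state lies.

The forecaster could see the structures and the bonds that change; it could see no number of the calculation. The step drawn here, read from left to right, is a 1,3-dipolar cycloaddition of a nitrile imine to an alkene. Partner A is `[CH:5]#[N+:8][NH-:9]`, which bears C5, N8 and N9, and partner B is `COC(=O)O[CH:1]=[C:3](C)C`, which bears C1 and C3. As drawn, C5 carries one hydrogen and a triple bond to N8, N8 bears a positive charge, and N9 bears a negative charge and one hydrogen. In partner B, C1 holds the carbonate oxygen and one hydrogen, C3 holds two methyl groups, and a double bond joins them. Two bonds form, C5-C1 and N9-C3, and the drawn product is a ring of five atoms: C1, C5, N8, N9 and C3. In that ring C1-C3 drops to a single bond and C5-N8 drops to a double bond.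

The forecaster reasoned that the carbonate oxygen on C1 would make C3 the nucleophilic end of the alkene. It expected C5 to be the electrophilic site of the dipole, so that pairing C1 with C5 and C3 with N9 would lack the best frontier-orbital match. The forecaster thought that N9 would also have to reach the carbon bearing the two methyl groups. It reasoned that this mismatch should push the barrier up, while the unsubstituted and very reactive dipole should hold it back. The forecaster reasoned that both the mismatch and the methyl groups would weigh on the N9-C3 contact. It expected a tighter contact at C5-C1 than at N9-C3. The forecaster reasoned that a strongly exothermic step should have no late transition state. The forecaster judged that one bond developed and the other trailing would make the transition state central.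

Now to the calculation. The path runs in one stage. For the energy of this step, what follows is electronic energy at ωB97M-V/def2-TZVP on geometries from B3LYP-D3(BJ)/def2-SVP in the gas phase, with each barrier counted from the complex of the two partners, wherever nothing else is named. Turning to the orbitals of the two partners, the gap from the HOMO of partner B to the LUMO of partner A at B3LYP-D3(BJ)/def2-SVP, 5.7 eV, is smaller than the gap from the HOMO of partner A to the LUMO of partner B at B3LYP-D3(BJ)/def2-SVP, 6.8 eV. Reshaping the partners for the saddle point costs energy on both sides, and the electronic distortion energy of partner B at B3LYP-D3(BJ)/def2-SVP in the gas phase, 6.8 kcal/mol, is smaller than that of partner A, 13.1 kcal/mol.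

The height asked for is the one above the complex of the two partners. The barrier in electronic energy above the complex of the two partners in the gas phase, always with the saddle point and the minima on both sides as optimised at B3LYP-D3(BJ)/def2-SVP, comes to 14.5 kcal/mol at B3LYP-D3(BJ)/def2-SVP, 14.7 kcal/mol at B3LYP-D3(BJ)/def2-TZVP, 14.5 kcal/mol at M06-2X/6-31G(d), 16.9 kcal/mol at ωB97X-D/def2-SVP and 15.6 kcal/mol at ωB97M-V/def2-TZVP. The blind forecast of 15.0 kcal/mol for the barrier in electronic energy above the complex of the two partners at ωB97M-V/def2-TZVP//B3LYP-D3(BJ)/def2-SVP in the gas phase proved 0.6 kcal/mol too low, which counts as a hit. Between the two ends of the path stands a -61.0 kcal/mol reaction energy at ωB97M-V/def2-TZVP//B3LYP-D3(BJ)/def2-SVP in the gas phase, in electronic energy, between the minima at the two ends of the path.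

The geometry of the saddle point comes next. This structure carries a single imaginary frequency of 421i cm-1. Of the stretching of the two forming bonds in the imaginary mode, C5-C1 makes up 69%, and of the stretching of the two forming bonds in the imaginary mode, N9-C3 makes up 31%. The carbon-carbon contact comes to C5-C1 at 2.24 Å at the transition state, against C5-C1 at 1.51 Å at the product end of the path. The blind forecast of 2.20 Å for C5-C1 at the transition state proved 0.04 Å too short, which counts as a hit. The carbon-nitrogen contact comes to N9-C3 at 2.46 Å, against N9-C3 at 1.49 Å at the product end of the path. At the nitrogen end, the blind forecast of 2.50 Å for N9-C3 at the transition state proved 0.04 Å too long, which counts as a hit.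

Lengths are one measure of the bonding, and bond orders are another. For these, the charges are IAO charges and the bond orders are of Wiberg's kind, in the IAO basis, at B3LYP-D3(BJ)/def2-SVP. The two new bonds stand at a bond order of 0.29 for C5-C1 at the transition state and a bond order of 0.20 for N9-C3. The bonds inside the two partners stand at a bond order of 2.10 for C5-N8, a bond order of 1.57 for C1-C3 and a bond order of 1.47 for N8-N9. C5-C1 has made 29% of its change in bond order, and N9-C3 has made 21% of its change in bond order. The two forming bonds have made 25% of their change in bond order on average. On the position of the transition state along the path, the blind forecast that the transition state would be central does not hold: this is an early transition state.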